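Notes to self. One reactant, two rearrangements: what separates the two saddle points, and how high does each one sit?

The reactant is `[CH3:9][O:6][N:2](C)[CH2:8][NH2:7]`. N2 carries a methyl group, a methoxy group through O6, and the methylene C8, which in turn holds the amino nitrogen N7. The weak-looking spot as drawn is the nitrogen-oxygen link, and both channels do something around it.

Channel 2, written out: `C[O:6][N:2](C)[CH2:8][NH2:7]>>C[O:6][CH2:8][N:2](C)[NH2:7]`. Four bonds change. N2-O6 breaks and C8-N7 breaks; N2-N7 forms and C8-O6 forms. In effect the methoxy group and the amino group swap places across the N2 to C8 link, and the reacting atoms form a ring of four atoms at the transition state. The product `COCN(C)N` is a neutral molecule with a nitrogen-nitrogen bond.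

Channel 1, written out: `C[N:2](CN)[O:6][CH3:9]>>C[N+:2](CN)([O-:6])[CH3:9]`. Only two bonds change. C9-O6 breaks and C9-N2 forms: the methyl carbon C9 sits on O6 in the reactant and on N2 in the product. The reacting atoms form a ring of three atoms at the transition state. The product `C[N+:2]([CH3:9])([O-:6])CN` is drawn with a formal positive charge on N2 and a formal negative charge on O6; the N2 to O6 link is kept here.

Questions to carry forward. How far has each changing bond come at its saddle point? How much charge sits on O6 in each? How high are the two barriers?

A word on definitions: by bond order is meant the Wiberg bond order in the IAO basis, by charge the IAO charge, at B3LYP-D3(BJ)/def2-SVP on the data set's geometries.

Channel 2, bond by bond. For the two that break, N2-O6 has made 81% of its change in bond order at the transition state of channel 2, and C8-N7 has made 37% of its change in bond order. For the two that form, N2-N7 has made 61% of its change in bond order, and C8-O6 has made 23% of its change in bond order. Comparing within that one picture, N2-O6 is further along than N2-N7 at the transition state of channel 2, and N2-N7 is further along than C8-O6 at the transition state of channel 2. The oxygen is what I want to watch here, and the saddle point shows a charge of -0.65 e on O6 at the transition state of channel 2, next to a charge of -0.09 e on N2.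

Channel 1 has just its methyl carbon to look at: C9-O6 has made 61% of its change in bond order at the transition state of channel 1, and C9-N2 has made 54% of its change in bond order. The charges there are a charge of -0.58 e on O6 and a charge of 0.05 e on N2.

On where the saddle points lie between the two sides: the transition state is central in both channels.

Now energies, convention stated once: barriers are counted from the reactant as the data set optimised it on its own; unless something else is named they are given in electronic energy, in the gas phase, at B3LYP-D3/TZVP. The energies are the RGD1 data set's own, at B3LYP-D3/TZVP; the set assigned each saddle point to its reaction with a trained classifier and reports no path followed from any of them at a DFT level; bond orders and charges are ours, at B3LYP-D3(BJ)/def2-SVP on the data set's geometries.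

For the two barriers, going from channel 1 to channel 2 raises the barrier in electronic energy at B3LYP-D3/TZVP in the gas phase (above the reactant as the data set optimised it on its own) by 4.1 kcal/mol, from 69.6 kcal/mol to 73.7 kcal/mol. No winner is named among these channels: the data set holds further channels from this reactant that are not told here.

The product sides are worth noting separately, one neutral and one drawn with separated formal charges. In the calculation, the reaction energy in electronic energy at B3LYP-D3/TZVP in the gas phase (between the molecules of the two sides, each as the data set optimised it on its own) on channel 2, -10.8 kcal/mol, is lower than that on channel 1, 6.0 kcal/mol.

Last item, oxygen side by side: the charge on O6 at the transition state of channel 1, -0.58 e, is more positive than that at the transition state of channel 2, -0.65 e. Does the charge on O6 go along with the barrier in this pair?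

In this pair the lower barrier in electronic energy at B3LYP-D3/TZVP in the gas phase goes with the less negative charge on O6 at the transition state.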